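As drawn, the reaction is `C[N:3]=[N+:5]=[N-:1].C[C:4]#[C:2]c1cccc(F)c1>>C[n:3]1[n:5][n:1][c:2](-c2cccc(F)c2)[c:4]1C`. N3 of the azide carries a methyl group, N5 stands between N3 and N1, and N1 is the bare terminal nitrogen. On the alkyne, C4 carries a methyl group and C2 carries a phenyl ring with fluorine at its meta position. Two bonds form, N3-C4 and N1-C2. The product holds a ring of five atoms: N3, N5, N1, C2 and C4. As drawn, from left to right, this step is a 1,3-dipolar cycloaddition of an azide to an alkyne.

The forecaster pictured a tight saddle point with both new bonds forming in one motion. The forecaster reasoned that neither partner would give a strong electronic push. It expected the groups at both alkyne ends to cost energy, and it thought the aryl ring should offer some conjugation. The forecaster argued that an internal alkyne would need a higher barrier than a terminal one. For the overall energy, the forecaster reasoned that two pi bonds would be traded for two new sigma bonds. It expected the strong sigma bonds and the new ring to outweigh the loss of the triple bond.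

For all that follows, the level is ωB97M-V/def2-TZVP//B3LYP-D3(BJ)/def2-SVP in the gas phase, the energies are given in electronic energy and a barrier is counted from the separated molecules, unless something else is named. At the transition state the reacting atoms form a ring of five atoms. In the calculation, this saddle point carries a 21.7 kcal/mol barrier above the separated molecules, in electronic energy at ωB97M-V/def2-TZVP//B3LYP-D3(BJ)/def2-SVP in the gas phase. The blind forecast of 26.0 kcal/mol for the barrier in electronic energy above the separated molecules at ωB97M-V/def2-TZVP//B3LYP-D3(BJ)/def2-SVP in the gas phase lies 4.3 kcal/mol over the calculated value.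

The same saddle point can be quoted in other kinds of energy. Zero-point energy brings a 22.5 kcal/mol barrier above the separated molecules, in electronic energy with zero-point energy at ωB97M-V/def2-TZVP//B3LYP-D3(BJ)/def2-SVP in the gas phase. Passing to enthalpy gives a 21.9 kcal/mol barrier above the separated molecules, in enthalpy at ωB97M-V/def2-TZVP//B3LYP-D3(BJ)/def2-SVP in the gas phase. The free energy of activation is the free-energy difference between the saddle point and the separated molecules, the quantity that enters a rate expression. The free-energy scale shows a 35.8 kcal/mol barrier above the separated molecules, in free energy (harmonic, 1 atm) at ωB97M-V/def2-TZVP//B3LYP-D3(BJ)/def2-SVP in the gas phase. Handling the low modes after Grimme yields a 35.9 kcal/mol barrier above the separated molecules, in free energy (low modes after Grimme, 1 atm) at ωB97M-V/def2-TZVP//B3LYP-D3(BJ)/def2-SVP in the gas phase. The standard state comes next: the harmonic treatment now gives a 33.9 kcal/mol barrier above the separated molecules, in free energy (harmonic, 1 M) at ωB97M-V/def2-TZVP//B3LYP-D3(BJ)/def2-SVP in the gas phase, and the Grimme treatment gives a 34.0 kcal/mol barrier above the separated molecules, in free energy (low modes after Grimme, 1 M) at ωB97M-V/def2-TZVP//B3LYP-D3(BJ)/def2-SVP in the gas phase.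

The step closes with a reaction energy of -69.8 kcal/mol between the minima at the two ends of the path, in electronic energy at ωB97M-V/def2-TZVP//B3LYP-D3(BJ)/def2-SVP in the gas phase. The same minima show a reaction energy of -67.1 kcal/mol between the minima at the two ends of the path, in electronic energy at B3LYP-D3(BJ)/def2-SVP in the gas phase. The energy balance comes to a reaction energy of -74.5 kcal/mol between the separate, relaxed molecules of the two sides, in electronic energy at ωB97M-V/def2-TZVP//B3LYP-D3(BJ)/def2-SVP in the gas phase. The blind forecast of -58.0 kcal/mol for the reaction energy in electronic energy between the separate, relaxed molecules of the two sides at ωB97M-V/def2-TZVP//B3LYP-D3(BJ)/def2-SVP in the gas phase lies 16.5 kcal/mol over the calculated value.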